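A: The step to look at is `CCO[C@H:3]([O:5][CH:7]=[CH2:9])[CH:6]=[CH2:2]>>CCO/[CH:3]=[CH:6]/[CH2:2][CH2:9][CH:7]=[O:5]`.

B: Which bonds have to be made and broken?

A: C9-C2 forms and O5-C3 breaks. C7-O5 rises to a double bond and C3-C6 rises to a double bond. C9-C7 drops to a single bond and C6-C2 drops to a single bond.

B: Start from the reactant. What is attached to C3?

A: C3 carries a hydrogen, the ethoxy group, O5 and C6, so it is an acetal carbon and a stereocentre.

B: And the two double bonds of the reactant?

A: One is C6-C2, a vinyl group on C3. The other is C9-C7, a vinyl group on O5.

B: Count along the chain from C9 to C2.

A: C9, C7, O5, C3, C6, C2: six atoms in a row. C9 and C2 are the two methylene ends of that chain, and C9-C2 is the new bond that joins them. At the transition state these reacting atoms form a ring of six atoms, in a boat.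

B: What does the product look like as drawn?

A: O5 is now the oxygen of an aldehyde, with C7 as its carbon. C3 bears the ethoxy group and belongs to a trans double bond with C6, which makes that end of the molecule an enol ether. C2 and C9 are two methylene carbons that link this double bond to C7.

B: Does any hydrogen move?

A: None does: each labelled carbon carries the same number of hydrogens on both sides of the arrow. The ethoxy group is on C3 on both sides as well, and none of its bonds change. The stereocentre at C3 is gone in the product, where C3 is an alkene carbon.

B: How high is the barrier of this step?

A: No structure was relaxed in a solvent: each number there rests on single points at the gas-phase geometries and is set against the gas phase; energies are electronic, at B3LYP-D3(BJ)/def2-SVP, the barrier counted from the minimum at the reactant end of the path; 0.5 kcal/mol or less counts as about the same. The calculation finds a barrier of 24.8 kcal/mol in the gas phase.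

B: With the conductor-like model, acetonitrile lowers the barrier by 1.2 kcal/mol; toluene lowers it by 0.7 kcal/mol.

A: With SMD, acetonitrile lowers the barrier by 1.5 kcal/mol; toluene lowers it by 1.1 kcal/mol.

B: Which of the two continuum models is used, the conductor-like one or SMD, moves the barrier by no more than 0.5 kcal/mol for either solvent.

A: Charges are IAO charges.

B: The labelled atoms are C2, C3, C6, C7, C9 and O5, the six atoms of the chain from C9 to C2, and at them C9-C2 forms, O5-C3 breaks, C7-O5 rises to a double bond, C3-C6 rises to a double bond, C9-C7 drops to a single bond and C6-C2 drops to a single bond.

A: The labelled atoms bear 0.14 e more charge, whatever its sign, at the transition state than at the reactant end of the path.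

B: Of every 100 steps computed alike whose labelled atoms bear over 0.10 e more charge, signs aside, at the transition state, acetonitrile in the conductor-like model lowers the barrier in 71, leaves it about the same in 20 and raises it in 9: this step is one of the 71 with the lower barrier; in SMD acetonitrile lowers this step's barrier.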